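The one bond to be made in `COc1cccc([C:8]#[N+:3][CH-:7][C:9](OC)=[O:1])c1>>COc1cccc(-[c:8]2[o:1][c:9](OC)[cH:7][n:3]2)c1` is C8-O1, and in the drawing no pair of bonded atoms is parted. As drawn, from left to right, this step is a ring closure of a C-acyl nitrile ylide to an oxazole. The molecule on the left is a methyl ester with a nitrile ylide unit on its alpha carbon. That alpha carbon is C7, which bears one hydrogen and a formal negative charge. N3 bears the formal positive charge and is triply bonded to C8, and C8 carries a benzene ring with a methoxy group in the meta position. The ester carbon C9 holds O1 by a double bond and carries the ester's methoxy group. C8, N3, C7, C9 and O1 make up an open chain of five atoms, with C8 and O1 at its ends. The new bond C8-O1 joins those two ends, so a five-membered ring closes. The molecule on the right is that ring, a neutral oxazole in which O1 is the ring oxygen, N3 is the ring nitrogen and C8 stands between the two. Written with localised bonds, C9-O1 drops to a single bond and C7-C9 rises to a double bond. C8-N3, triple in the ylide, is a double bond in the oxazole. The formal charges on N3 and C7 are absent from the product. Both reaction energies are differences between the reactant and the product, each at its lowest located minimum, product side less reactant side; geometries, harmonic frequencies and energies are all computed at B3LYP-D3(BJ)/def2-SVP in the gas phase; throughout this class one molecule becomes another; each species counts as an ideal gas at 1 atm, 298.15 K; what is called the entropy term is minus the temperature times the change of entropy: plus where entropy is lost, minus where it is gained. The electronic reaction energy of this step, -22.6 kcal/mol, becomes -19.2 kcal/mol in free energy: the correction amounts to +3.4 kcal/mol. Of this correction +1.1 kcal/mol is zero-point energy and thermal enthalpy and +2.3 kcal/mol the entropy term. Leaving the class aside and counting all 17,607 computed steps in which one molecule becomes another, none larger than 26 non-hydrogen atoms, +0.1 kcal/mol is the median correction, and from -1.6 kcal/mol to +3.1 kcal/mol lie four in five; where no class is known, the rule by the count of molecules adds nothing to the electronic reaction energy; keep a margin of 3.0 kcal/mol. +4.0 kcal/mol is the median correction of 54 counted steps of this one class; four in five of them lie from +2.9 kcal/mol to +4.7 kcal/mol; this step lies inside that range. To estimate the reaction energy in free energy of a further step of this class, add 4.0 kcal/mol to its electronic reaction energy and allow a margin of 1.1 kcal/mol (how far that range reaches from its median: at least four in five of the counted steps stay within that margin); a margin here is on the correction alone, not on the reaction energy's own accuracy. This step by the count of molecules: -22.6 kcal/mol unchanged, against -19.2 kcal/mol from the calculation, a gap of 3.4 kcal/mol, outside the count's margin of 3.0 kcal/mol. The class's rule, worked likewise: -22.6 kcal/mol plus 4.0 kcal/mol gives -18.6 kcal/mol, and that lies 0.6 kcal/mol from the computed -19.2 kcal/mol, inside the class's margin of 1.1 kcal/mol; the nearer estimate is the class's.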